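A: Start with the ring. `COC(=O)O[C:6]1=[CH:4][C@H:1](C)[O:2][C:7](=O)[CH2:9]1` is drawn as a six-membered ring. C1 carries a methyl group and a hydrogen, and it is bonded to the ring oxygen O2. C7 is a carbonyl carbon, with O2 on one side and the methylene C9 on the other. C6 carries the methyl carbonate group and a double bond to C4, and C4 carries a single hydrogen and stands next to C1.

B: Which bonds have to change to get from that ring to the open chain?

A: Two bonds break, C9-C7 and C1-O2. O2-C7 rises to a double bond, and C7 leaves with both of its oxygens as carbon dioxide. In the remaining chain, C9-C6 and C4-C1 each rise to a double bond, while C6-C4 drops to a single bond. C9 becomes the methylene end of a diene, C1 becomes the end bearing the methyl group, and the carbonate group stays whole on C6.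

B: Both paths break the same bonds, then. Where is the fork?

A: It lies in the geometry of the C4-C1 double bond in the product. The Z-alkene path is `COC(=O)O[C:6]1=[CH:4][C@H:1](C)[O:2][C:7](=O)[CH2:9]1>>COC(=O)O[C:6](/[CH:4]=[CH:1]\C)=[CH2:9].O=[C:7]=[O:2]`. The E-alkene path is `COC(=O)O[C:6]1=[CH:4][C@@H:1](C)[O:2][C:7](=O)[CH2:9]1>>COC(=O)O[C:6](/[CH:4]=[CH:1]/C)=[CH2:9].O=[C:7]=[O:2]`, with its ring drawn in the opposite configuration at C1. The two drawn rings are mirror images, and either enantiomer can take either path.

B: What would one say from the structures alone?

A: The difference should lie in where the methyl on C1 sits at the transition state. The forecaster reasoned that the methyl would point outward on the E-alkene path, away from the methylene at C9. It reasoned that on the Z-alkene path the methyl would have to point inward, toward that methylene. The forecaster expected that this inward position would carry a penalty in electronic energy, and it guessed a size for that penalty. The forecaster expected that the E-alkene transition state would lie clearly below the Z-alkene one. The level is ωB97M-V/def2-TZVP//B3LYP-D3(BJ)/def2-SVP in the gas phase and the energies are given in electronic energy, unless something else is named; a barrier is counted from the reactant at its lowest located minimum. On the order of the two paths, the blind forecast that the E-alkene path would have the lower barrier holds: the barrier in electronic energy above the reactant at its lowest located minimum at ωB97M-V/def2-TZVP//B3LYP-D3(BJ)/def2-SVP in the gas phase on the Z-alkene path, 47.3 kcal/mol, is higher than that on the E-alkene path, 39.3 kcal/mol. The blind forecast of 4.0 kcal/mol for the gap by which the E-alkene path would lie below the other, both barriers taken in electronic energy above the reactant at its lowest located minimum at ωB97M-V/def2-TZVP//B3LYP-D3(BJ)/def2-SVP in the gas phase, came out 4.0 kcal/mol too small.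

B: Where does that leave the two paths?

A: Set side by side, the E-alkene path is favoured over the Z-alkene path, of the paths computed. Barrier against barrier, the barrier in electronic energy above the reactant at its lowest located minimum at ωB97M-V/def2-TZVP//B3LYP-D3(BJ)/def2-SVP in the gas phase of the Z-alkene path lies 8.0 kcal/mol above that of the E-alkene path.

B: What do the two breaking bonds look like at each saddle point?

A: The calculation has 1.75 Å for C9-C7 and 2.26 Å for C1-O2 at the Z-alkene transition state. On the other path it has 1.72 Å for C9-C7 and 2.23 Å for C1-O2 at the E-alkene transition state. For what comes next, by bond order is meant the Wiberg bond order in the IAO basis, at B3LYP-D3(BJ)/def2-SVP.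

B: Which of the two breaking bonds has moved on furthest on each path?

A: C1-O2 is further along than C9-C7 at the Z-alkene transition state, and at the E-alkene transition state, C9-C7 is less advanced than C1-O2. Along the reaction coordinate, the transition state is central in both paths.

B: Do the two transition states part company in any of this?

A: The two paths are about the same in the C9-C7 distance, the mean share of their change in bond order that the two breaking bonds have made and the synchronicity, all at the transition state.

B: Now the two sides of the reaction: the ring against the open chain plus carbon dioxide.

A: The reaction energy in electronic energy between the separate, relaxed molecules of the two sides at ωB97M-V/def2-TZVP//B3LYP-D3(BJ)/def2-SVP in the gas phase on the E-alkene path, 3.4 kcal/mol, is lower than that on the Z-alkene path, 5.2 kcal/mol.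

B: And the barriers from the method behind the geometries?

A: There, the barrier in electronic energy above the reactant at its lowest located minimum at B3LYP-D3(BJ)/def2-SVP in the gas phase on the Z-alkene path, 40.9 kcal/mol, is higher than that on the E-alkene path, 33.7 kcal/mol.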